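What sits at the reacting atoms in `CCC(=O)[C:6]1=[C:8](C)[C@@H:1]2CC[C@H:2]1[C:4]2=[O:3]>>CCC(=O)[C:6]1=[CH:2]CC[CH:1]=[C:8]1C.[C-:4]#[O+:3]`: C6 carries a propanoyl group, whose carbonyl carbon is bonded straight to C6, and its neighbour C8 carries a methyl group. C6 and C8 share the one carbon-carbon double bond of the reactant. C1 is bonded to C8, to a ring methylene and to C4, and bears one hydrogen. C2 is bonded to C6, to the other ring methylene and to C4, and also bears one hydrogen. C4 is a ketone carbon, double-bonded to O3 and singly bonded to C1 and C2.

The step drawn here, read from left to right, is a cheletropic loss of carbon monoxide from a cyclic ketone to a diene.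

The reactant `CCC(=O)[C:6]1=[C:8](C)[C@@H:1]2CC[C@H:2]1[C:4]2=[O:3]` is bicyclic, with C1 and C2 as bridgeheads. Three bridges link them: C4 alone, the C8 and C6 pair, and the two methylenes. A six-membered ring runs through C1, C8, C6, C2 and the two methylenes, and each of the two five-membered rings contains C4.

Two bonds break, C1-C4 and C2-C4, and with them C4 and O3 leave the skeleton as `[C-:4]#[O+:3]`. C4-O3 goes from the double bond drawn in the reactant to the triple bond of carbon monoxide, drawn with a formal negative charge on C4 and a formal positive charge on O3. C1-C8 rises to a double bond, C6-C2 rises to a double bond, and C8-C6 drops to a single bond. The two ring methylenes and the ethyl end of the propanoyl group take no part in any bond change. New in `CCC(=O)[C:6]1=[CH:2]CC[CH:1]=[C:8]1C` is a six-membered carbocycle holding two double bonds linked by a single bond, and C1 and C2 are now doubly bonded ring carbons with one hydrogen each.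

Geometries from B3LYP-D3(BJ)/def2-SVP; on them electronic energies in the gas phase, barriers from the reactant at its lowest located minimum. This step's barrier reads 36.0 kcal/mol at B3LYP-D3(BJ)/def2-SVP and 39.0 kcal/mol at ωB97M-V/def2-TZVP, a move by +3.0 kcal/mol. For that change the class's median is +2.5 kcal/mol over 378 steps computed alike; eight of ten lie between +1.2 kcal/mol and +3.4 kcal/mol; this step lies inside that span. A next step of this class computed alike: its barrier at B3LYP-D3(BJ)/def2-SVP plus the class's median, give or take 1.3 kcal/mol, is what to expect at ωB97M-V/def2-TZVP: it held in eight of ten or more of these steps. On this step itself 36.0 kcal/mol with the median added gives 38.5 kcal/mol, 0.5 kcal/mol from the 39.0 kcal/mol at ωB97M-V/def2-TZVP: within that allowance.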